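Start with the drawing: `O=C1[C@@](C[C@]2(C)[C@H]([C@@H](OC(/C=C/C=C/[C@H](CC)C)=O)C=CC2=C1)C)([C:9](C=O)=[CH2:8])O.F[C:7](F)F>>C1[C@@H]([C@H](C)[C@@]2(C)C[C@]([C:9](C=O)[CH2:8][C:7](F)(F)F)(O)C(=O)C=C2C=1)OC(=O)/C=C/C=C/[C@@H](C)CC`. C8 is a methylene end, double-bonded to C9. C9 carries an aldehyde group and a ring carbon that bears a hydroxyl group, and that ring carbon sits next to a ring ketone. C7 is the carbon of the trifluoromethyl radical, with its three fluorines.

The drawing shows an addition of a carbon radical to the methylene end of an alkene that bears a carbonyl group.

One new bond forms, C8-C7, and C8-C9 becomes a single bond. In the product C9 carries the unpaired electron and keeps its aldehyde group.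

What should a chemist make of this from the structures alone? The forecaster reasoned that the trifluoromethyl radical was very reactive and that this pointed to an early transition state with a small intrinsic barrier. It argued that the aldehyde group would make the alkene a poor polar match for this radical, which should raise the barrier slightly. The forecaster judged that the large driving force and the stabilised radical at C9 would largely offset that penalty. Stiffening of the floppy modes between the partners should add a little more to the barrier. The forming bond should stay long at such a transition state. The forecaster reasoned that the polar mismatch would shorten it slightly.

The optimised transition state shows a C8-C7 distance of 2.48 Å in the transition structure, beside a C8-C7 separation of 1.52 Å in the path's last minimum. The blind forecast of 2.35 Å for C8-C7 in the transition state turned out 0.13 Å too short. The alkene bond appears as a C8-C9 distance of 1.33 Å at the reactant end, a C8-C9 distance of 1.34 Å at the saddle point and a C8-C9 distance of 1.49 Å at the path's end.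

How high is the step? Energies are gas-phase free energy (1 atm, 298 K, Grimme's treatment of low modes), measured from the partners' complex. Behind both energies and geometries stands the neural network potential OrbMol v2. This addition carries a 3.5 kcal/mol barrier. The blind forecast of 4.0 kcal/mol for the barrier ended up 0.5 kcal/mol too high. The energy balance of the step is a -38.0 kcal/mol reaction energy from one end of the path to the other. The barrier counts from one conformer and arrangement of the partners, and a lower one may exist. The potential stands in for ωB97M-V with def2-TZVPD.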